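Question: how does the step `FC(F)[C:5]#[N+:2][N-:6]c1ccccc1.CS(=O)(=O)[C:8]#[N:9]>>CS(=O)(=O)[c:8]1[n:6](-c2ccccc2)[n:2][c:5](C(F)F)[n:9]1` run, and how high is its barrier?

The frontier orbitals open the answer, and the two molecules take names for them: partner A is `FC(F)[C:5]#[N+:2][N-:6]c1ccccc1`, which bears N2, C5 and N6, and partner B is `CS(=O)(=O)[C:8]#[N:9]`, which bears C8 and N9. Partner A has the HOMO of partner A at -6.3 eV at B3LYP-D3(BJ)/def2-SVP and the LUMO of partner A at -1.9 eV at B3LYP-D3(BJ)/def2-SVP. Partner B has the HOMO of partner B at -9.2 eV at B3LYP-D3(BJ)/def2-SVP and the LUMO of partner B at -1.3 eV at B3LYP-D3(BJ)/def2-SVP. Which pairing of orbitals across the two partners offers the narrower gap? Here the gap from the HOMO of partner B to the LUMO of partner A at B3LYP-D3(BJ)/def2-SVP, 7.3 eV, is larger than the gap from the HOMO of partner A to the LUMO of partner B at B3LYP-D3(BJ)/def2-SVP, 5.0 eV.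

As drawn, from left to right, this step is a 1,3-dipolar cycloaddition of a nitrile imine to a cyano group.

The drawn structures fix the bonds. Two bonds form, C5-N9 and N6-C8, and none breaks, so a ring of five atoms closes from C8, N6, N2, C5 and N9. The difluoromethyl group stands on C5, the phenyl group on N6 and the methylsulfonyl group on C8.

How long are the new bonds at the transition state, and does either run ahead of the other? The optimised saddle point has 2.24 Å for C5-N9 and 2.21 Å for N6-C8 at the transition state. The path ends with C5-N9 at 1.36 Å at the product end of the path and N6-C8 at 1.36 Å.

How far have they come in electronic terms? The bond orders are of Wiberg's kind, in the IAO basis and the charges are IAO charges, at B3LYP-D3(BJ)/def2-SVP. The saddle point carries a C5-N9 bond order of 0.21 at the transition state and an N6-C8 bond order of 0.23. Here on average the two forming bonds stand at 16% of their change in bond order, and N6-C8 and C5-N9 are about equally far along at the transition state. Where does this point lie between reactant and product? The transition state is early, and the path runs in one stage.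

What do the charges on the atoms of the new bond C5-N9 show? C5 carries a charge of -0.07 e on C5 at the reactant end of the path and a charge of 0.04 e on C5 at the transition state. N9 carries a charge of -0.19 e on N9 at the reactant end of the path and a charge of -0.25 e on N9 at the transition state.

What does it cost to bend each partner into shape, and what comes back from their contact? The energies now need a setting: the setting, unless another is named: electronic energy with zero-point energy, ωB97M-V/def2-TZVP//B3LYP-D3(BJ)/def2-SVP, the gas phase, with a barrier measured from the complex of the two partners. For the bending, the electronic distortion energy of partner B at B3LYP-D3(BJ)/def2-SVP in the gas phase, 4.0 kcal/mol, is smaller than that of partner A, 12.1 kcal/mol. The contact brings an electronic interaction energy of -20.1 kcal/mol between the two distorted partners at the transition state at B3LYP-D3(BJ)/def2-SVP in the gas phase.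

How high is the step? The calculation gives a barrier that comes to 8.8 kcal/mol above the complex of the two partners, in electronic energy with zero-point energy at ωB97M-V/def2-TZVP//B3LYP-D3(BJ)/def2-SVP in the gas phase. Where does the step end? It closes with a reaction energy that comes to -81.3 kcal/mol between the minima at the two ends of the path, in electronic energy with zero-point energy at ωB97M-V/def2-TZVP//B3LYP-D3(BJ)/def2-SVP in the gas phase.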